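What changes at each atom in this step, and how high is its barrier?

Let us take it slowly and begin with the groups on the reacting atoms in the reaction as drawn, `[CH3:4][OH:7].CC(C)(c1ccccn1)[CH:9]=[O:6]>>[CH2:4]=[O:7].CC(C)(c1ccccn1)[CH2:9][OH:6]`.

The step drawn here, read from left to right, is an uncatalysed transfer of two hydrogens from an alcohol to a carbonyl group.

The alcohol, `[CH3:4][OH:7]`, is methanol: C4 carries O7 and three hydrogens, one of them H4, and O7 carries H7. The other molecule, `CC(C)([CH:9]=[O:6])c1ccccn1`, is an aldehyde: C9 carries one hydrogen and a double bond to O6. The remaining neighbour of C9 is a carbon with no hydrogen on it, and that carbon bears two methyl groups and a pyridine ring, joined through the ring carbon next to the ring nitrogen.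

Now the bonds. H4-C4 breaks and O7-H7 breaks. C4-O7 rises to a double bond, and C9-O6 drops to a single bond. H4-C9 forms and H7-O6 forms.

C9 now bears two hydrogens and O6 bears the former H7, in the alcohol `CC(C)(CO)c1ccccn1`, while C4 and O7 now stand as formaldehyde, `C=O`.

The two barriers are taken from the separated molecules; one level serves throughout, B3LYP-D3(BJ)/def2-SVP in the gas phase, for geometries and harmonic frequencies too; in this class two molecules meet at the saddle point.

Zero-point energy is what a molecule's vibrations keep at absolute zero; a barrier takes in its change from starting point to saddle point.

This step has an electronic barrier of 19.7 kcal/mol; with zero-point energy it stands at 17.6 kcal/mol: a correction of -2.1 kcal/mol.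

Among 131 steps of this class the correction runs from -2.9 kcal/mol to -2.0 kcal/mol in four cases of five, with -2.4 kcal/mol as its median; the step told here lies inside that range.

To estimate a further step of this class, take 2.4 kcal/mol off its electronic barrier and expect to be within 0.5 kcal/mol, as for at least four in five counted steps.

Here: 19.7 kcal/mol less 2.4 kcal/mol leaves 17.3 kcal/mol, against 17.6 kcal/mol computed: 0.3 kcal/mol apart, inside the margin. B3LYP-D3(BJ)/def2-SVP puts this step's electronic barrier too low: on the same geometries ωB97M-V/def2-TZVP gives 28.7 kcal/mol.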